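`[CH:9]#[N+:8][S-:6].Fc1cc(F)cc([C:5]#[N:1])c1`

Notes for later, on this one step. Two bonds have to be made, C9-N1 and S6-C5, and the reaction as drawn is `[CH:9]#[N+:8][S-:6].Fc1cc(F)cc([C:5]#[N:1])c1>>Fc1cc(F)cc(-[c:5]2[s:6][n:8][cH:9][n:1]2)c1`. Nothing on the left comes apart as drawn. C9-N8 and N1-C5 are each drawn triple on the left and stand inside the ring on the right.

Take the partners one at a time. One partner is `[CH:9]#[N+:8][S-:6]`, a chain of three atoms: C9 carries the one hydrogen and is triple-bonded to N8, N8 bears the formal plus charge, and S6 at the other end bears the formal minus charge. The other is `Fc1cc(F)cc([C:5]#[N:1])c1`, a benzene ring with a fluorine on each of the two meta positions and the cyano group, whose carbon C5 is joined to the ring and triple-bonded to N1.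

Reading the labels across the arrow, C9 ends up bonded to N1 and S6 to C5, so the two ends of the chain span the two atoms of the cyano group. The ring that closes runs C5, S6, N8, C9, N1 and back to C5. C5 keeps its bond to the benzene ring, and N8 keeps its bond to S6 on both sides. The product `Fc1cc(F)cc(-c2ncns2)c1` holds a five-membered ring joined to a benzene ring. As drawn, from left to right, this step is a 1,3-dipolar cycloaddition of a nitrile sulfide to a cyano group.

Convention for everything below: energies are given in electronic energy at B3LYP-D3(BJ)/def2-SVP in the gas phase and a barrier is counted from the complex of the two partners, unless something else is named. And for the bonds: the bond orders are of Wiberg's kind, in the IAO basis and the charges are IAO charges. The path runs in one stage.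

How high is the barrier of this step? The calculation gives a 12.3 kcal/mol barrier at B3LYP-D3(BJ)/def2-SVP in the gas phase, in electronic energy, above the complex of the two partners. Beside that figure stands a 14.7 kcal/mol barrier at ωB97M-V/def2-TZVP//B3LYP-D3(BJ)/def2-SVP in the gas phase, in electronic energy, above the complex of the two partners.

Where does the transition state lie on the path? The transition state lies at 26% of the stretch of the path in which the bonds change. And how far have the bond changes come at the transition state? Judged by how far the bond changes have come at the transition state, 21% on average (under 40% early, over 60% late), the transition state is early; the per cent of the stretch says where it lies on the way, which is another measure.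

Back to the atoms. C9 has to reach N1, and S6 has to reach C5. Read both distances and both bond orders at this point: 24% into the stretch of the path in which the bonds change, the electronic energy at B3LYP-D3(BJ)/def2-SVP in the gas phase stands at 12.3 kcal/mol above the complex of the two partners; C9-N1 is 2.07 Å long (bond order 0.29), S6-C5 is 2.76 Å long (0.21). Then C9-N1 and S6-C5 again: 51% into that stretch the energy stands at -1.1 kcal/mol; C9-N1 is 1.63 Å long (bond order 0.83), S6-C5 is 2.53 Å long (0.51).

From the point at 51% of that stretch the energy has 48.4 kcal/mol yet to fall to the minimum at the product end of the path. The step has a reaction energy of -49.5 kcal/mol at B3LYP-D3(BJ)/def2-SVP in the gas phase, in electronic energy, between the minima at the two ends of the path.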